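`CS[C:3](=[S:2])[O:4][CH2:1]/[CH:6]=[CH:8]/C1CCCC1`

A: The bonds to account for are S2-C8, which has to be made, and O4-C1, which has to be broken, in `CS[C:3](=[S:2])[O:4][CH2:1]/[CH:6]=[CH:8]/C1CCCC1>>CS[C:3]([S:2][C@@H:8](C1CCCC1)[CH:6]=[CH2:1])=[O:4]`.

B: Those two alone leave the valences unbalanced. What else changes in the drawing?

A: S2-C3 drops to a single bond and C3-O4 rises to a double bond. C1-C6 rises to a double bond and C6-C8 drops to a single bond. So S2 ends up on C8, the carbon that carries the five-membered ring, and C1 becomes a methylene end.

B: What do we call the step?

A: As drawn, from left to right, this step is a [3,3] rearrangement of an O-allylic thiono compound to the S-allylic thiolo compound, drawn as one step.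

B: What shape do the reacting atoms take at the saddle point?

A: S2, C3, O4, C1, C6 and C8 form a ring of six atoms, and its shape is a chair.

B: Then the open questions. How high is the barrier? From which starting point is it counted? How far does the number move with level and medium?

A: To begin, unless something else is named, barriers are counted from the reactant at its lowest located minimum and given in electronic energy, in the gas phase, at ωB97M-V/def2-TZVP//B3LYP-D3(BJ)/def2-SVP. On that count the step faces a barrier that comes to 27.5 kcal/mol in electronic energy above the reactant at its lowest located minimum at ωB97M-V/def2-TZVP//B3LYP-D3(BJ)/def2-SVP in the gas phase.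

B: The path has a minimum of its own at the reactant end. What does a count from there give?

A: From that minimum the calculation gives a barrier that comes to 23.0 kcal/mol in electronic energy above the minimum at the reactant end of the path at ωB97M-V/def2-TZVP//B3LYP-D3(BJ)/def2-SVP in the gas phase.

B: Now keep the geometries and change the level.

A: Side by side, keeping the structures of the saddle point and of the minima on both sides as B3LYP-D3(BJ)/def2-SVP gave them, the barrier in electronic energy above the reactant at its lowest located minimum in the gas phase is 21.4 kcal/mol at B3LYP-D3(BJ)/def2-SVP, 21.1 kcal/mol at B3LYP-D3(BJ)/6-31G(d), 27.1 kcal/mol at M06-2X/6-311+G(d,p), 29.1 kcal/mol at M06-2X/6-31G(d) and 27.5 kcal/mol at ωB97M-V/def2-TZVP.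

B: And the shifts against the level of the geometries?

A: Staying with the same functional, with B3LYP-D3(BJ)/def2-SVP as the reference, B3LYP-D3(BJ)/6-31G(d)//B3LYP-D3(BJ)/def2-SVP moves the barrier, counted from the reactant at its lowest located minimum, by no more than 0.3 kcal/mol, in electronic energy in the gas phase: the two values count as about the same.

B: And with the other functional?

A: Here with B3LYP-D3(BJ)/def2-SVP as the reference, M06-2X/6-311+G(d,p)//B3LYP-D3(BJ)/def2-SVP gives a barrier, counted from the reactant at its lowest located minimum, that is 5.7 kcal/mol higher, in electronic energy in the gas phase. On the other basis set, with B3LYP-D3(BJ)/def2-SVP as the reference, M06-2X/6-31G(d)//B3LYP-D3(BJ)/def2-SVP gives a barrier, counted from the reactant at its lowest located minimum, that is 7.7 kcal/mol higher, in electronic energy in the gas phase.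

B: What about the medium?

A: For one solvent there are two continuum models. Here at B3LYP-D3(BJ)/def2-SVP, in electronic energy, a conductor-like polarizable continuum model of acetonitrile in place of the gas phase lowers the barrier, counted from the reactant at its lowest located minimum, by 1.5 kcal/mol. With the second model, at B3LYP-D3(BJ)/def2-SVP, in electronic energy, the SMD (solvation model based on density) continuum model of acetonitrile in place of the gas phase moves the barrier, counted from the reactant at its lowest located minimum, by 0.6 kcal/mol: the two values count as about the same.

B: And the other solvent?

A: In the first model, at B3LYP-D3(BJ)/def2-SVP, in electronic energy, a conductor-like polarizable continuum model of toluene in place of the gas phase moves the barrier, counted from the reactant at its lowest located minimum, by 0.8 kcal/mol: the two values count as about the same. In the second, at B3LYP-D3(BJ)/def2-SVP, in electronic energy, the SMD (solvation model based on density) continuum model of toluene in place of the gas phase moves the barrier, counted from the reactant at its lowest located minimum, by 0.3 kcal/mol: the two values count as about the same.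

B: Where does the step lead?

A: The step shows a reaction energy of -7.7 kcal/mol in electronic energy between the minima at the two ends of the path at ωB97M-V/def2-TZVP//B3LYP-D3(BJ)/def2-SVP in the gas phase. It also shows a reaction energy of -6.4 kcal/mol in electronic energy between the minima at the two ends of the path at B3LYP-D3(BJ)/def2-SVP in the gas phase.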